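What happens when these two molecules meet, and how high is the barrier?

Start with the drawing and with what sits on the reacting atoms: `[H]/[N:1]=[CH:9]\O.C=[C:5]1C[CH:2]1[NH2:7]>>[H]/[N:7]=[CH:2]\C[C:5](=C)[CH:9](O)[NH2:1]`.

A carbon-carbon bond forms, a hydrogen-nitrogen bond forms, a carbon-carbon bond breaks, a hydrogen-nitrogen bond breaks, a carbon-nitrogen single bond becomes a double bond and a carbon-nitrogen double bond becomes a single bond: this step and the other members of its class, steps that start from two molecules, taken from a public data set and computed anew, share this pattern of bonds.

For the class it counts which bonds change and which of them share an atom, nothing else in the molecules; no member has more than 10 non-hydrogen atoms.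

One molecule is an open chain of three heavy atoms plus its hydrogens: C9 carries a hydroxyl group and a hydrogen and is double-bonded to N1, and N1 carries one hydrogen. The other molecule holds a ring of three carbons: C5, C2 and a methylene carbon. C5 bears an exocyclic methylene group. C2 bears a hydrogen and an amino group, whose nitrogen is N7 and whose two hydrogens include H7.

Between these molecules, C9-C5 forms and C5-C2 breaks. N7-H7 breaks and N1-H7 forms. C2-N7 rises to a double bond, and C9-N1 drops to a single bond. At the saddle point, C9, C5, C2, N7, H7 and N1 form a ring of six atoms.

The product is an open chain. C5 now bears C9, and C9 now bears an amino group built on N1 and H7. C2 now bears N7 through a double bond, and N7 has one hydrogen.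

In this class two molecules meet at the saddle point; its barriers here are measured from the separated molecules, at B3LYP-D3(BJ)/def2-SVP, gas phase, on that level's own geometries and harmonic frequencies.

The zero-point energy is the vibrational energy left at absolute zero; the saddle point's share less the starting point's is added to the electronic barrier.

This step's barrier is 37.0 kcal/mol in electronic energy and 35.2 kcal/mol with zero-point energy: a correction of -1.8 kcal/mol.

Over 91 counted steps of the class: a median correction of -1.6 kcal/mol, -3.0 kcal/mol to -0.1 kcal/mol for four in five; this step's correction lies inside that range.

With only the electronic barrier of a further step in hand: take off 1.6 kcal/mol, keep 1.5 kcal/mol as margin; at least four of five counted steps lay inside.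

Tried on this step: 37.0 kcal/mol with 1.6 kcal/mol taken off comes to 35.4 kcal/mol; the calculation gives 35.2 kcal/mol: 0.2 kcal/mol off, inside the margin. On the same geometries the more reliable ωB97M-V/def2-TZVP gives this step an electronic barrier of 47.8 kcal/mol.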